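In `CCC[CH2:5][CH2:1][S@+:3](C)[CH2-:2]>>C[S:3][CH3:2].CCC[CH:5]=[CH2:1]`, one bond has to be made, H5-C2, and two have to be broken, H5-C5 and C1-S3. As drawn, from left to right, this step is an alpha',beta elimination of a free sulfonium ylide over five centres, the ylide carbon taking the beta hydrogen, giving an alkene and a sulfide.

What does the reactant hold at its reacting atoms? S3 carries the positive charge and three carbons: a methyl group, the negatively charged methylene C2, and C1, the end of an unbranched pentyl chain. C5, bonded to C1, bears H5, one further hydrogen and a propyl group.

What is new in the products? C2, with the former H5 on it, is now a methyl group, and neutral S3 holds two methyl groups in dimethyl sulfide. C5-C1 rises to a double bond, in a terminal alkene with five carbons in its chain.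

Barriers from the reactant at its lowest located minimum, in electronic energy, in the gas phase, on geometries optimised at B3LYP-D3(BJ)/def2-SVP. 19.6 kcal/mol at M06-2X/def2-TZVP, 20.7 kcal/mol at ωB97M-V/def2-TZVP: this step's barrier moves by +1.1 kcal/mol between the two. In its class 62 steps are computed alike, median move +1.0 kcal/mol; eight of ten are found in the span from +0.7 kcal/mol to +1.2 kcal/mol: this step lies inside that span. For a next step computed alike expect the barrier at ωB97M-V/def2-TZVP within 0.3 kcal/mol of its barrier at M06-2X/def2-TZVP plus the class's median: among the steps counted the allowance covered eight of ten or more. Left as it stands, this step's 19.6 kcal/mol at M06-2X/def2-TZVP lies 1.1 kcal/mol from its barrier at ωB97M-V/def2-TZVP; adding the median gives 20.6 kcal/mol and leaves 0.1 kcal/mol: within the allowance. The 62 steps counted include this step.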